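`Fc1ccc([C:4](=[CH:5]/[CH:11]=[CH2:8])/[CH:1]=[CH:6]\[CH3:9])cc1`

The bond to make is C8-H9 and the bond to break is C9-H9, in this reaction: `Fc1ccc([C:4](=[CH:5]/[CH:11]=[CH2:8])/[CH:1]=[CH:6]\[CH3:9])cc1>>Fc1ccc([C:4](/[CH:5]=[CH:11]\[CH3:8])=[CH:1]/[CH:6]=[CH2:9])cc1`. The step drawn here, read from left to right, is a [1,7]-sigmatropic hydrogen shift.

The reactant is an open-chain triene with seven carbons in a row, C9, C6, C1, C4, C5, C11, C8, and double and single bonds alternate along the chain from C6 onward. C9 is the methyl end of the chain, and it carries H9 with two other hydrogens. C8 is the methylene end, double-bonded to C11. The middle carbon, C4, bears a para-fluorophenyl group, the one substituent on the chain. C1, C5, C6 and C11 each carry one hydrogen. As drawn, the double bond between C1 and C6 is cis, with C4 and C9 on one side, and the double bond between C4 and C5 has C1 and C11 on one side.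

H9 has to pass from one end of the chain to the other. Along the chain, C6-C9, C1-C4 and C5-C11 each rise to a double bond, while C1-C6, C4-C5 and C8-C11 each drop to a single bond. The aryl ring keeps all its bonds as drawn. New in the product: C8 is a methyl end holding the former H9, C9 is a methylene end, and C4 is double-bonded to C1. The new double bond between C5 and C11 is cis, with C4 and C8 on one side. Without labels the two drawings are identical, and the labels alone tell the two chain ends apart.

On geometries from B3LYP-D3(BJ)/def2-SVP throughout: electronic energies in the gas phase, with barriers from the reactant at its lowest located minimum. This step's barrier reads 20.7 kcal/mol at B3LYP-D3(BJ)/def2-SVP and 27.1 kcal/mol at ωB97M-V/def2-TZVP, a move by +6.4 kcal/mol. For that change the class's median is +6.5 kcal/mol over 151 steps computed alike; eight of ten lie between +5.7 kcal/mol and +7.3 kcal/mol; this step lies inside that span. The barrier at B3LYP-D3(BJ)/def2-SVP with the class's median added came within 0.8 kcal/mol of the barrier at ωB97M-V/def2-TZVP in eight of ten or more of these steps: allow for as much on a next step of the class. For this step the sum is 27.2 kcal/mol and the barrier at ωB97M-V/def2-TZVP 27.1 kcal/mol: 0.1 kcal/mol apart, within the allowance.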